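A: Start from the drawing, `[H]/[O+]=[C-:8]/[CH:3]1C(=O)N[C:4]1=O`. C3 is a methine carbon in a four-membered ring that also holds two carbonyl carbons and a nitrogen. C4 is one of those carbonyl carbons. Outside the ring, C3 carries C8, and C8 bears the hydroxy oxygen.

B: And the product?

A: `O=C1N[C:4](=O)[C:8](O)=[CH:3]1`, a five-membered ring. C4-C8 forms and C4-C3 breaks, so C8 ends up inside the ring between C3 and C4.

B: What would one anticipate from the structures alone?

A: The forecaster reasoned that opening the small ring should release a great deal of energy, so the saddle point should come early. It thought that the acyl carbon C4 would bridge readily between C3 and C8. The forecaster argued that the hydroxy oxygen would stabilise C8 by donating a lone pair, so the barrier should not vanish. For the geometry it expected a moderately stretched C4-C3 and a still distant C4-C8. The forecaster concluded that C4 would loosen from C3 sooner than it attaches to C8.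

B: How does the saddle point look, then?

A: The reacting atoms form a ring of three there, and the optimised structure has C4-C8 at 1.99 Å and C4-C3 at 1.80 Å at the transition state.

B: Verdicts on those two distances?

A: For the new contact, the forecast of 2.10 Å for C4-C8 was 0.11 Å too long, which counts as a hit. The forecast of 1.80 Å for C4-C3 was exactly right, which counts as a hit.

B: How far has each bond come?

A: A convention beforehand: the charges are IAO charges and the bond orders are of Wiberg's kind, in the IAO basis, at B3LYP-D3(BJ)/def2-SVP. By that count C4-C8 has covered 35% of the way to its product bond order at the transition state, and C4-C3 has covered 39% of the way to its product bond order.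

B: Which settles the matter of progress how?

A: The blind forecast that C4-C3 would be further along than C4-C8 at the transition state does not hold: at the transition state, C4-C3 and C4-C8 are about equally far along.

B: Where on the path does the saddle point lie?

A: In the calculation the saddle point is early, and along the path the bonds change in one stage.

B: Now the energies. Under which convention?

A: This one: what follows is electronic energy at ωB97M-V/def2-TZVP on geometries from B3LYP-D3(BJ)/def2-SVP in the gas phase wherever nothing else is named, with each barrier counted from the minimum at the reactant end of the path. The climb comes out as a barrier of 12.5 kcal/mol in electronic energy above the minimum at the reactant end of the path at ωB97M-V/def2-TZVP//B3LYP-D3(BJ)/def2-SVP in the gas phase.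

B: And the forecast?

A: On the height, the blind forecast of 8.0 kcal/mol for the barrier in electronic energy above the minimum at the reactant end of the path at ωB97M-V/def2-TZVP//B3LYP-D3(BJ)/def2-SVP in the gas phase was 4.5 kcal/mol too low.

B: Where does the step end?

A: The calculation finds a -68.3 kcal/mol reaction energy in electronic energy between the minima at the two ends of the path at ωB97M-V/def2-TZVP//B3LYP-D3(BJ)/def2-SVP in the gas phase.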